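`O=C[C:7]([CH:2]=[CH2:9])=[CH2:6].C[C:1](c1ccccc1)=[S:3]`

Which bonds have to be made and broken between C6, C1, C9 and S3 in `O=C[C:7]([CH:2]=[CH2:9])=[CH2:6].C[C:1](c1ccccc1)=[S:3]>>C[C@:1]1(c2ccccc2)[CH2:6][C:7](C=O)=[CH:2][CH2:9][S:3]1`?

As drawn, from left to right, this step is a hetero-Diels-Alder reaction of a diene with a thiocarbonyl compound.

What are the two molecules on the left? The diene `[CH2:9]=[CH:2][C:7](=[CH2:6])C=O` is a chain of four carbons, C6, C7, C2 and C9, with one double bond between C6 and C7 and another between C2 and C9. Its two ends, C6 and C9, are methylene carbons. C2 carries one hydrogen, and C7 carries an aldehyde group. The thiocarbonyl compound `C[C:1](=[S:3])c1ccccc1` has its double bond between C1 and S3, and C1 carries a methyl group and a phenyl group.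

What stands on the right? The product `C[C@:1]1(c2ccccc2)[CH2:6][C:7](C=O)=[CH:2][CH2:9][S:3]1` is a single molecule built on a ring of six atoms, five carbons and one sulfur. In this ring S3 is bonded to C1 and to C9, and C6 is a methylene carbon between C1 and C7. C1 is a stereocentre, drawn with one configuration, and its four neighbours are S3, C6, the methyl carbon and the phenyl ring.

Which bonds are new, and which are gone? C6-C1 forms and C9-S3 forms, and these two new single bonds tie the two molecules together. No bond breaks outright: what goes is the double character of three bonds. C1-S3 drops to a single bond. C6-C7 drops to a single bond. C2-C9 drops to a single bond. C7-C2 rises to a double bond, and it is the one double bond of the ring.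

The two levels differ in how the energy is computed, not in the structures: the geometries are those of B3LYP-D3(BJ)/def2-SVP; reaction energies are differences between the separate, relaxed molecules of the two sides; the comparison is of electronic energies in the gas phase.

For this step the calculation gives a reaction energy of -28.1 kcal/mol at B3LYP/def2-SVP and of -39.8 kcal/mol at B3LYP-D3(BJ)/def2-SVP: a shift of -11.7 kcal/mol.

Among the 160 steps counted for this class, the median shift is -11.5 kcal/mol, with eight of ten between -14.2 kcal/mol and -7.9 kcal/mol; this step, one of those counted, lies inside that span.

As to a further step of the class, take 11.5 kcal/mol off its reaction energy at B3LYP/def2-SVP to estimate the one at B3LYP-D3(BJ)/def2-SVP, give or take 3.6 kcal/mol (how far that span reaches from its median); it is the shift's spread that the margin measures: how near either level comes to the true value is another matter.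

For this step the rule yields -28.1 kcal/mol less 11.5 kcal/mol, that is -39.6 kcal/mol; the calculation at B3LYP-D3(BJ)/def2-SVP has -39.8 kcal/mol, 0.2 kcal/mol away, inside the margin; without the median shift the two values lie 11.7 kcal/mol apart.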